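Which bonds change in the step `CC1(C)C[CH:2]([N+:4](C)(C)[O-:8])[CH2:5]1>>CC1(C)C[CH:2]=[CH:5]1.C[N:4](C)[OH:8]`, and how high is its barrier? The bond H5-O8 has to form, and the bonds H5-C5 and C2-N4 have to break. As drawn, from left to right, this step is a Cope elimination. The reactant `CC1(C)C[CH:2]([N+:4](C)(C)[O-:8])[CH2:5]1` is an amine oxide built on a four-membered carbon ring. One ring carbon carries two methyl groups. C2 is a ring carbon with one hydrogen, and it bears N4. N4 carries a formal positive charge, two methyl groups and O8, which carries a formal negative charge. C5, the ring neighbour of C2, is a methylene carbon, and H5 is one of its two hydrogens. Through the drawn bonds, O8 is linked to H5 by way of N4, C2 and C5. One product, `CC1(C)[CH:5]=[CH:2]C1`, is a cyclobutene in which C5-C2 rises to a double bond, with one hydrogen on each of C2 and C5. The other product, `C[N:4](C)[OH:8]`, is dimethylhydroxylamine, in which O8 bears the former H5 and neither O8 nor N4 carries a formal charge. Barriers from the reactant at its lowest located minimum, in electronic energy, in the gas phase, on geometries optimised at B3LYP-D3(BJ)/def2-SVP. From B3LYP/def2-SVP to B3LYP-D3(BJ)/def2-SVP this step's barrier goes from 25.0 kcal/mol to 25.7 kcal/mol: by +0.7 kcal/mol. Computed alike, 81 steps of its class show a median move of +0.7 kcal/mol; between -0.2 kcal/mol and +1.6 kcal/mol fall eight of ten moves: this step lies inside that span. The steps scatter around the class's median move, +0.7 kcal/mol, by more than its size, so mind the allowance first; the barrier at B3LYP-D3(BJ)/def2-SVP of a next step computed alike is estimated by its barrier at B3LYP/def2-SVP with the class's median added, give or take 0.9 kcal/mol: eight of ten or more of the counted steps lay inside. The bare distance between this step's two barriers is 0.7 kcal/mol; the sum with the median is 25.7 kcal/mol, 0.0 kcal/mol the distance left: within the allowance. The 81 steps counted do not include this step. With the geometries unchanged, a better level, ωB97M-V/def2-TZVP, gives this step a barrier of 34.5 kcal/mol.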